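`C=[CH:7][NH:5]CC(O)[C:1](N)=[O:4]`

Four bonds have to be accounted for. N5-C1 forms, C7-O4 forms and N5-C7 breaks, while C1-O4 drops to a single bond. Written with its labels, the step is `C=[CH:7][NH:5]CC(O)[C:1](N)=[O:4]>>C=[CH:7][O:4][C:1]1(N)C(O)C[NH:5]1`.

What do the drawn structures say? In the reactant `C=[CH:7][NH:5]CC(O)[C:1](N)=[O:4]` the vinyl carbon C7 is bonded to the amine nitrogen N5, and the amide carbon C1 carries O4 as its carbonyl oxygen. In the product `C=[CH:7][O:4][C:1]1(N)[NH:5]CC1O` the vinyl group stands on O4, and N5 is bonded to C1. A ring of four atoms has closed in that molecule: the former amide carbon, the carbon that bears the hydroxyl group, the methylene carbon and the nitrogen. The amino group remains on the former amide carbon.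

At the saddle point the reacting atoms N5, C1, O4 and C7 form a ring of four atoms. That saddle point and the minima on both sides of it were optimised at B3LYP-D3(BJ)/def2-SVP in the gas phase; every other level enters as a single point on those structures.

What has to be known before any energy means something? The convention: what follows is electronic energy at B3LYP-D3(BJ)/def2-SVP in the gas phase wherever nothing else is named, with each barrier counted from the minimum at the reactant end of the path.

A sceptic then asks two things. How far does the barrier of this step depend on the level named beside it? And how high is it at each level?

The shifts are taken before the heights. With the dispersion term left out, going from B3LYP-D3(BJ)/def2-SVP to B3LYP/def2-SVP//B3LYP-D3(BJ)/def2-SVP, in electronic energy in the gas phase, moves the barrier, counted from the minimum at the reactant end of the path, by 0.4 kcal/mol, which counts as about the same. With the other named level, going from B3LYP-D3(BJ)/def2-SVP to M06-2X/def2-TZVP//B3LYP-D3(BJ)/def2-SVP, in electronic energy in the gas phase, lowers the barrier, counted from the minimum at the reactant end of the path, by 1.5 kcal/mol.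

Now the heights themselves, in the same order of levels. The geometry's own level yields an 88.1 kcal/mol barrier in electronic energy above the minimum at the reactant end of the path at B3LYP-D3(BJ)/def2-SVP in the gas phase. The single points then come to an 88.6 kcal/mol barrier in electronic energy above the minimum at the reactant end of the path at B3LYP/def2-SVP//B3LYP-D3(BJ)/def2-SVP in the gas phase. The remaining level has an 86.6 kcal/mol barrier in electronic energy above the minimum at the reactant end of the path at M06-2X/def2-TZVP//B3LYP-D3(BJ)/def2-SVP in the gas phase.

What does the step cost between its two ends? The computed answer at the geometry's own level is a reaction energy of 41.8 kcal/mol in electronic energy between the minima at the two ends of the path at B3LYP-D3(BJ)/def2-SVP in the gas phase. Next stands a reaction energy of 41.8 kcal/mol in electronic energy between the minima at the two ends of the path at B3LYP/def2-SVP//B3LYP-D3(BJ)/def2-SVP in the gas phase. The series closes with a reaction energy of 37.2 kcal/mol in electronic energy between the minima at the two ends of the path at M06-2X/def2-TZVP//B3LYP-D3(BJ)/def2-SVP in the gas phase.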